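All energies below come from B3LYP/def2-SVP single points on B3LYP-D3(BJ)/def2-SVP geometries in the gas phase. Now to the structures. The reactant `C[C@H:9]1[C@H]2C[O:3][C@H:8]21` is a cyclopropane that shares one edge with a four-membered cyclic ether. C8 belongs to both rings: it is bonded to the ring oxygen O3, to C9 and to the hydrogen H8. C9 is the cyclopropane carbon that carries the methyl group. The product `C[CH2:9][C@H]1C[O+:3]=[C-:8]1` keeps the four-membered ring, and C9 has become the methylene of an ethyl side chain.

What has to happen to get there? The ring bond C9-C8 breaks, which opens the cyclopropane. C8-H8 breaks as well, and C9-H8 forms, so H8 moves from one carbon to its neighbour. The three reacting atoms C8, C9 and H8 make up a three-membered ring at the saddle point. C8 ends with only two neighbours and a formal negative charge, next to an oxygen drawn with a formal positive charge, and O3-C8 rises to a double bond in the drawing.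

Where is the hydrogen when the system passes over the top, and how wide has the ring bond opened? The optimised saddle point shows C9-H8 at 1.36 Å and C8-H8 at 1.32 Å and C9-C8 at 1.95 Å at the transition state. For reference, the starting geometry has C9-C8 measuring 1.50 Å at the reactant end of the path and C8-H8 measuring 1.09 Å.

How much bonding is left in each contact? By bond order, C9-H8 has come 43% of the way from its reactant to its product Wiberg bond order at the transition state, and C8-H8 has come 45% of the way from its reactant to its product Wiberg bond order. For the ring bond, C9-C8 has come 50% of the way from its reactant to its product Wiberg bond order. As for its place along the path, the transition state is central.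

Which atoms move in the mode that carries the molecule across? The calculation finds a single imaginary frequency of 1131i cm-1, and C9-H8 makes up 58% of the motion in the imaginary mode.

Does O3 already help C8 at this point? This level gives O3-C8 with a Wiberg bond order (IAO basis) of 1.12 at the transition state.

What does the climb cost, and where does the step end? The calculation gives a barrier of 54.6 kcal/mol in electronic energy above the minimum at the reactant end of the path at B3LYP/def2-SVP//B3LYP-D3(BJ)/def2-SVP in the gas phase, and the step closes with a reaction energy of 29.0 kcal/mol in electronic energy between the minima at the two ends of the path at B3LYP/def2-SVP//B3LYP-D3(BJ)/def2-SVP in the gas phase.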